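The question is how high the barrier of the step `[SH-:6].C[S:3](=O)(=O)[N:5]1C[CH2:4]1>>C[S:3](=O)(=O)[N-:5]C[CH2:4][SH:6]` is, and which choices decide the number that is quoted. The answer starts from the drawn structures. The neutral partner `C[S:3](=O)(=O)[N:5]1C[CH2:4]1` contains a three-membered ring of one nitrogen and two carbons. The nitrogen of that ring is N5, and it bears the methanesulfonyl group, attached through S3. C4 is one of the two ring methylene carbons, and it carries no substituent. The other partner is the hydrosulfide anion, with its formal charge on S6. As drawn, the S6-C4 bond forms and the C4-N5 bond breaks in the same step. The product has the formal negative charge on N5, and S6 keeps its hydrogen.

The step drawn here, read from left to right, is a ring opening of an aziridine by an anionic nucleophile.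

From these structures the forecaster reasoned that the methanesulfonyl group would pull electron density from N5. It thought that this group would share the negative charge of the departing nitrogen with the two sulfonyl oxygens. The forecaster judged that this would make N5 a good leaving group and keep the barrier down. The unsubstituted methylene at C4 should offer no hindrance to the incoming nucleophile. Hydrosulfide should stay reactive as a soft, polarizable anion with an undelocalized charge. The barrier was expected to sit on the low side for anionic substitutions. Some cost should remain because the anion would have to shed part of its solvation and the ring would have to distort. For the reaction energy, opening the ring should release the energy stored in it. The forecaster reasoned that a localized sulfur anion would also become a delocalized sulfonamide anion, which should make the step strongly downhill.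

Now the height of the saddle point. Barriers are counted from the separated molecules; unless something else is named they are given in electronic energy, in a conductor-like polarizable continuum model of methanol, at ωB97M-V/def2-TZVP//B3LYP-D3(BJ)/ma-def2-SVP (with p functions on hydrogen); the geometries were optimised in that medium too. The calculation arrives at a 15.3 kcal/mol barrier in electronic energy above the separated molecules at ωB97M-V/def2-TZVP//B3LYP-D3(BJ)/ma-def2-SVP (with p functions on hydrogen) in a conductor-like polarizable continuum model of methanol. The blind forecast of 11.0 kcal/mol for the barrier in electronic energy above the separated molecules at ωB97M-V/def2-TZVP//B3LYP-D3(BJ)/ma-def2-SVP (with p functions on hydrogen) in a conductor-like polarizable continuum model of methanol came out 4.3 kcal/mol too low.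

The starting point of the count is the first choice. The two partners also form a complex, and the path can be counted from that minimum. From there the calculation has a 17.1 kcal/mol barrier in electronic energy above the complex of the two partners at ωB97M-V/def2-TZVP//B3LYP-D3(BJ)/ma-def2-SVP (with p functions on hydrogen) in a conductor-like polarizable continuum model of methanol. How far apart do the two zeros lie? Counted from the complex of the two partners the barrier in electronic energy at B3LYP-D3(BJ)/ma-def2-SVP (with p functions on hydrogen) in a conductor-like polarizable continuum model of methanol is 1.3 kcal/mol higher than counted from the separated molecules. One caution: in a basis of this size each partner borrows the other's basis functions once the two are close, which lowers the complex and the transition state by a few kcal/mol against the separated molecules (basis-set superposition).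

The level of theory is the next choice. The barrier in electronic energy above the separated molecules in a conductor-like polarizable continuum model of methanol, always with the saddle point and the minima on both sides as optimised at B3LYP-D3(BJ)/ma-def2-SVP (with p functions on hydrogen), comes to 14.0 kcal/mol at B3LYP-D3(BJ)/ma-def2-SVP (with p functions on hydrogen), 11.1 kcal/mol at B3LYP-D3(BJ)/def2-TZVP, 17.1 kcal/mol at ωB97X-D/def2-TZVP and 15.3 kcal/mol at ωB97M-V/def2-TZVP.

What remains is where the step leads. The path ends with a reaction energy of -20.4 kcal/mol in electronic energy between the minima at the two ends of the path at ωB97M-V/def2-TZVP//B3LYP-D3(BJ)/ma-def2-SVP (with p functions on hydrogen) in a conductor-like polarizable continuum model of methanol. The geometry's own level gives a reaction energy of -18.1 kcal/mol in electronic energy between the minima at the two ends of the path at B3LYP-D3(BJ)/ma-def2-SVP (with p functions on hydrogen) in a conductor-like polarizable continuum model of methanol. The separated species show a reaction energy of -22.1 kcal/mol in electronic energy between the separate, relaxed molecules of the two sides at ωB97M-V/def2-TZVP//B3LYP-D3(BJ)/ma-def2-SVP (with p functions on hydrogen) in a conductor-like polarizable continuum model of methanol. The blind forecast of -28.0 kcal/mol for the reaction energy in electronic energy between the separate, relaxed molecules of the two sides at ωB97M-V/def2-TZVP//B3LYP-D3(BJ)/ma-def2-SVP (with p functions on hydrogen) in a conductor-like polarizable continuum model of methanol came out 5.9 kcal/mol too low.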